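`C=C/[CH:8]=[N+:1](/C)[CH2-:4].C/[CH:3]=[CH:7]\C(F)(F)F`

What happens to this cycloaddition when the group on C7 is a trifluoromethyl group in one reaction and a cyanomethyl group in the other?

The group on C7 is the single change, and everything else in the two reactions is identical. Let us begin with the trifluoromethyl member, drawn as `C=C/[CH:8]=[N+:1](/C)[CH2-:4].C/[CH:3]=[CH:7]\C(F)(F)F>>C=C[C@H:8]1[N:1](C)[CH2:4][C@H:3](C)[C@@H:7]1C(F)(F)F`. The alkene of the cyanomethyl member is `C/C=C\CC#N`, to be set beside `C/C=C\C(F)(F)F`; the other reactant, `C=C/C=[N+](\[CH2-])C`, serves both reactions.

Now read the labels with care. N1 stands between C8 and C4, and it carries a methyl group. C8 carries a vinyl group, and the drawing puts a positive charge on N1 and a negative charge on C4. The alkene carbons are C3, which bears a methyl group, and C7, which bears the group we varied. Two bonds form, C8-C7 and C4-C3, and the drawn product contains a five-membered ring. C8-N1 drops to a single bond, and so does C7-C3. The varied group therefore stands directly on an atom that gains a bond. In the trifluoromethyl member, three fluorines sit on the carbon attached to C7; in the cyanomethyl member, a methylene group lies between C7 and the cyano group.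

That leaves several open questions. What does the change do to the barrier? Does it reach only the new bond at its own carbon, or also the one at C3? What happens to the charge on C7? Where does each reaction end?

Take the energies to begin with: unless something else is named, an energy here is an electronic energy at ωB97M-V/def2-TZVP on geometries from B3LYP-D3(BJ)/def2-SVP in the gas phase and a barrier is counted from the separated molecules. Each member's transition state is the endo one; the exo paths are not compared here. In the calculation, from the cyanomethyl member to the trifluoromethyl member the barrier in electronic energy above the separated molecules at ωB97M-V/def2-TZVP//B3LYP-D3(BJ)/def2-SVP in the gas phase goes down by 3.5 kcal/mol, from 1.4 kcal/mol to -2.1 kcal/mol.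

Next we look inside each transition state, and for that we need one convention: charges are IAO charges and bond orders are Wiberg bond orders in the IAO basis, at B3LYP-D3(BJ)/def2-SVP. As for position along the path, the transition state is early in both members. Start with C8-C7, the new bond at the carbon that carries the group. The optimised structures show a C8-C7 distance of 2.58 Å at the transition state of the trifluoromethyl member and a C8-C7 distance of 2.55 Å at the transition state of the cyanomethyl member.

Now move across the alkene to C4-C3. Here, C4-C3 at the transition state of the cyanomethyl member, 2.23 Å, is shorter than that bond at the transition state of the trifluoromethyl member, 2.32 Å. Set the two new bonds side by side within each member: C4-C3 at the transition state of the trifluoromethyl member, 2.32 Å, is shorter than C8-C7, 2.58 Å, and C4-C3 at the transition state of the cyanomethyl member, 2.23 Å, is shorter than C8-C7, 2.55 Å.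

What about the charge on the carbon bearing the group? The computed charges say that the charge on C7 at the transition state of the trifluoromethyl member, -0.26 e, is more negative than that at the transition state of the cyanomethyl member, -0.19 e. At the methylene end of the other reactant, the two structures have C4 with a charge of -0.26 e at the transition state of the trifluoromethyl member and C4 with a charge of -0.24 e at the transition state of the cyanomethyl member. At the remaining two reacting carbons, the two members are about the same in the charge on C8 and the charge on C3, all at the transition state.

Then look at where the step ends: the reaction energy in electronic energy between the separate, relaxed molecules of the two sides at ωB97M-V/def2-TZVP//B3LYP-D3(BJ)/def2-SVP in the gas phase for the cyanomethyl member, -70.0 kcal/mol, and that for the trifluoromethyl member, -70.7 kcal/mol, are about the same. Another view of the two barriers comes from the method that produced the geometries: the barrier in electronic energy above the separated molecules at B3LYP-D3(BJ)/def2-SVP in the gas phase for the cyanomethyl member, -2.3 kcal/mol, is higher than that for the trifluoromethyl member, -6.2 kcal/mol.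

And the C4-C3 distance at the transition state: how does it go with the barrier in this pair?

In this pair the lower barrier in electronic energy above the separated molecules at ωB97M-V/def2-TZVP//B3LYP-D3(BJ)/def2-SVP in the gas phase goes with the longer C4-C3 distance at the transition state.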